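Before any numbers, I look at the groups around the reacting atoms in `C[N:7]=[N+:9]=[N-:3].c1cc(C[C:5]#[CH:4])co1>>C[n:7]1[n:9][n:3][c:5](Cc2ccoc2)[cH:4]1`: a methyl group sits on N7, a methylene group sits on C5 and ties it to a furan ring, and C4 carries one hydrogen.

As drawn, from left to right, this step is a 1,3-dipolar cycloaddition of an azide to an alkyne.

The azide partner is methyl azide, `C[N:7]=[N+:9]=[N-:3]`, a straight chain of three nitrogens running N7, N9, N3, with a formal plus charge on N9 and a formal minus charge on N3. The end atom N3 carries no substituent. The other partner, `[CH:4]#[C:5]Cc1ccoc1`, is a terminal alkyne whose triple bond joins C4 and C5. Its methylene group is attached to a ring carbon one position away from the carbon next to the furan oxygen.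

The product, `C[n:7]1[cH:4][c:5](Cc2ccoc2)[n:3][n:9]1`, is a triazole, a ring of five atoms made of three nitrogens and two carbons. N7-C4 and N3-C5 are the new bonds, and they close the ring, which runs N7, N9, N3, C5, C4. The triple bond is gone, and C4-C5 is now a ring bond. N7-N9 and N9-N3 are also ring bonds now, and the formal charges of the azide are gone from the drawing.

Reaction energies are differences between the separate, relaxed molecules of the two sides; the energies are electronic, in the gas phase; one set of geometries, optimised at B3LYP-D3(BJ)/def2-SVP, serves both levels.

From B3LYP-D3(BJ)/def2-SVP to B3LYP-D3(BJ)/def2-TZVP this step's reaction energy goes from -76.9 kcal/mol to -69.1 kcal/mol: the reaction energy shifts by +7.8 kcal/mol.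

Within the class, over 427 counted steps, the shift has its median at +8.2 kcal/mol; +7.1 kcal/mol to +9.3 kcal/mol holds eight of ten; among those counted, this step lies inside that span.

For a further step in this class, the reaction energy at B3LYP-D3(BJ)/def2-TZVP is estimated as the one at B3LYP-D3(BJ)/def2-SVP plus 8.2 kcal/mol, give or take 1.1 kcal/mol, that span's farthest reach from its median; the margin is on the shift between the two levels alone, not on how accurate either level is.

Applied to this step, the rule turns -76.9 kcal/mol into -68.7 kcal/mol (plus 8.2 kcal/mol); at B3LYP-D3(BJ)/def2-TZVP the calculation gives -69.1 kcal/mol; the two values lie 0.4 kcal/mol apart, inside the margin.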